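A student asks: how high is the barrier in this molecule? Let us begin with the drawing and come to the number at the end of the walk.

Here it is: `FC(F)(F)c1cc(Nc2n[n:6][c:1](-[c:5]3[c:2]4[cH:4]cncc4cc[cH:8]3)[c:7]3[cH:9]cccc23)ccc1Cl`.

Energies and structures stem from OrbMol v2, which is a neural network potential.

The core is a phthalazine, a pair of fused rings with neighbouring nitrogens, and N6 is one of them. At the far end of that ring, across from C1, an amino link carries a benzene ring with a chlorine and a trifluoromethyl group on neighbouring carbons. Those groups stand well away from the part we care about. C1 itself is bonded to C5 of an isoquinoline, the second pair of fused rings, whose ring nitrogen lies on the far side of C2.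

The step is the passage of two linked aromatic rings through a common plane.

Now look at the atoms flanking the axis. Around C5-C1, C8 bears a hydrogen, C2 belongs to a fused ring, N6 is bare and C7 belongs to a fused ring. Go one atom further out: H4 sits on the carbon bonded to C2, H9 sits on the carbon bonded to C7, and H8 sits on C8 itself.

The drawing leaves some questions open. How far from the plane do the rings start? Which edge meets which at the top, and how near do the atoms come? Does the framework around the axis give way?

Take them in order. The twist about C5-C1 moves from about 65° through 11° at the top to about 65°. The torsion angle C2-C5-C1-C7 is 167° at the top. At the top C2 faces N6 and C8 faces C7. Where C2 passes N6, the nearest approach is H4···N6 at 2.10 Å. Where C8 passes C7, H8···H9 closes to 1.61 Å at the top. C5-C1 stands at 1.51 Å at the top, against 1.49 Å at the outset and 1.49 Å at the finish. The angle C8-C5-C1 moves from 120° at the outset to 121° at the top and to 120° at the finish.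

The potential was built to copy ωB97M-V in def2-TZVPD.

With the shape in hand, we can return to the student's question and read the energies.

The zero is the starting minimum, in gas-phase electronic energy.

The passage through the top costs a 15.9 kcal/mol barrier.

A single starting conformer underlies the barrier.

The end lies at 0.1 kcal/mol against the start, which counts as level.

A second flat form, C2 beside C7, was left out.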